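On the left of `C[N:4]=[C:6]=NCC#N.[O:9]=[CH:2][OH:1]>>C[NH:4]/[C:6](=N/CC#N)[O:9][CH:2]=[O:1]`, a methyl group sits on N4, and C6, the central carbon of the carbodiimide, is doubly bonded both to N4 and to a second nitrogen that bears a cyanomethyl group. The partner is formic acid, in which C2 carries one hydrogen, the carbonyl oxygen O9 and the hydroxyl oxygen O1, with H1 on O1. As drawn, from left to right, this step is an addition of a carboxylic acid to a carbodiimide over a ring of six, giving the O-acylisourea. The O1-H1 bond breaks, H1 passes to N4, and the N4-H1 bond forms. The new C6-O9 bond joins the carbonyl oxygen of the acid to the central carbon of the carbodiimide. N4-C6 drops to a single bond, O9-C2 drops to a single bond, and C2-O1 rises to a double bond. The two molecules of the left side make up the single molecule of the right side. In this product, C6 bears N4, O9 and, by a double bond, the nitrogen with the cyanomethyl group. N4 carries the methyl group, the former H1 and C6, and O9 bridges C6 and the formyl carbon C2.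

Electronic energies in the gas phase are used throughout; a reaction energy is the difference between the separate, relaxed molecules of the two sides; both levels are run on one set of geometries, from B3LYP-D3(BJ)/def2-SVP. At B3LYP-D3(BJ)/def2-SVP this step's reaction energy is -22.9 kcal/mol; at B3LYP-D3(BJ)/def2-TZVP it is -16.4 kcal/mol: a shift of +6.5 kcal/mol. Within the class, over 71 counted steps, the shift has its median at +6.5 kcal/mol; +6.1 kcal/mol to +7.3 kcal/mol holds eight of ten; this step, not one of those counted, lies inside that span. As to a further step of the class, add 6.5 kcal/mol to the value at B3LYP-D3(BJ)/def2-SVP, and the result estimates that step's reaction energy at B3LYP-D3(BJ)/def2-TZVP; 0.8 kcal/mol is the margin, that span's farthest reach from its median; what the margin covers is the shift's spread among the counted steps, not the error of either level. Worked on this step, -22.9 kcal/mol plus 6.5 kcal/mol makes -16.4 kcal/mol: the value at B3LYP-D3(BJ)/def2-TZVP, to the tenth; without the median shift the two values lie 6.5 kcal/mol apart.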